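In `C/[N:1]=[C:6](\c1ccncc1)[O:4][c:2]1ccccc1>>C[N:1]([C:6](c1ccncc1)=[O:4])[c:2]1ccccc1`, the bond to be made is C2-N1 and the bond to be broken is C2-O4. As drawn, from left to right, this step is a Chapman rearrangement. The reactant is an aryl imidate. N1 carries a methyl group and is joined by a double bond to C6, and C6 also bears O4 and a pyridine ring, attached through the ring carbon para to the ring nitrogen. O4 links C6 to C2, the ipso carbon of an unsubstituted phenyl ring. In this molecule the path from C2 to N1 runs through O4 and C6. The product is an amide. C6 is now a carbonyl carbon with O4 as its carbonyl oxygen, and N1 bears three carbon groups: the methyl group, the phenyl ring through C2, and the acyl group through C6. C2 passes from O4 to N1, two atoms that are both attached to C6. O4-C6 rises to a double bond, and C6-N1 drops to a single bond. O4 has two neighbours in the reactant and keeps C6 as its single neighbour in the product. Both molecules are neutral and contain the same atoms, which makes them isomers. Reaction energies are differences between the reactant and the product, each at its lowest located minimum; one set of geometries, optimised at B3LYP-D3(BJ)/def2-SVP, serves both levels; the energies are electronic, in the gas phase. This step's reaction energy is -22.3 kcal/mol at B3LYP-D3(BJ)/def2-SVP and -20.9 kcal/mol at B3LYP-D3(BJ)/def2-TZVP: the reaction energy shifts by +1.4 kcal/mol. In this class, with 151 steps counted, the same change of level shifts the reaction energy by +1.0 kcal/mol in the median, by +0.2 kcal/mol to +1.6 kcal/mol in eight of ten; this step is among those counted and lies inside that span. On a further step of the class, its reaction energy at B3LYP-D3(BJ)/def2-SVP plus 1.0 kcal/mol stands for the one at B3LYP-D3(BJ)/def2-TZVP, with a margin of 0.8 kcal/mol (how far that span reaches from its median); it is the shift's spread that the margin measures: how near either level comes to the true value is another matter. Worked on this step, -22.3 kcal/mol plus 1.0 kcal/mol makes -21.3 kcal/mol; the calculation at B3LYP-D3(BJ)/def2-TZVP has -20.9 kcal/mol; the two values lie 0.4 kcal/mol apart, inside the margin.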